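`C(CC(F)(F)F)(CC(F)(F)F)CN1C(=O)/C(=C/c2c[c:3]c(c(c2)C(F)(F)F)OC[CH:2]=[CH2:1])SC1=O`

The bonds at stake are C1-C3 and C1-C2, and the drawn reaction shows both: `C(CC(F)(F)F)(CC(F)(F)F)CN1C(=O)/C(=C/c2c[c:3]c(c(c2)C(F)(F)F)OC[CH:2]=[CH2:1])SC1=O>>c1(C(F)(F)F)cc(/C=C2/C(N(CC(CC(F)(F)F)CC(F)(F)F)C(=O)S2)=O)c[c:3]2c1OC[CH:2][CH2:1]2`

C1-C3 forms between the ring carbon C3 and the terminal methylene carbon C1. C1-C2 falls to a single bond. No bond breaks as drawn.

The drawing shows a six-membered ring closure by an aryl radical on an allyl group.

Which groups stand on or next to the reacting atoms? C3 carries the unpaired electron in the reactant. One of its neighbours in the ring bears a hydrogen, and the other holds the ether oxygen. That oxygen is tied through a methylene group to C2, and this link joins the two reacting ends. C1 bears two hydrogens and is bonded to C2 alone among the heavy atoms. The trifluoromethyl group stands on the ring carbon beyond the oxygen-bearing one. The ring carbon opposite the oxygen carries the double bond out to the five-membered ring with sulfur. In the product, C2 carries the unpaired electron.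

How close are C1 and C3 at the saddle point, and how far has the allyl double bond stretched there? The optimised structures show C1-C3 at 2.32 Å at the transition state and a C1-C3 distance of 1.51 Å in the path's last minimum. The two allyl carbons show a C1-C2 distance of 1.32 Å in the path's first minimum, a C1-C2 distance of 1.34 Å in the transition state and a C1-C2 distance of 1.48 Å at the path's end.

How high is the barrier to this closure? For the energies, gas-phase electronic energy is meant, measured from the path's first minimum. The origin of energies and coordinates is a neural network potential, OrbMol v2. The closure has a barrier of 7.4 kcal/mol. The path started from one initial conformer.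

Where does the step finish in energy? The calculation assigns it a reaction energy of -38.6 kcal/mol, from start to end of the path. The potential imitates ωB97M-V/def2-TZVPD.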